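`O=[N+]([O-])c1ccc[c:2](-[c:6]2[n:4][o:9][c:5](=O)[o:8]2)c1>>O=[C:5]=[O:9].O=[N+]([O-])c1ccc[c:2]([N:4]=[C:6]=[O:8])c1`

`COc1cc[c:2](-[c:6]2[n:4][o:9][c:5](=O)[o:8]2)cc1>>COc1cc[c:2]([N:4]=[C:6]=[O:8])cc1.O=[C:5]=[O:9]`

Each of the two reactions drawn here, read from left to right, is a loss of carbon dioxide from a dioxazolone to an isocyanate (the Lossen type).

Same in both: the dioxazolone ring, five atoms running C6, N4, O9, C5, O8 and back to C6. C5 carries a carbonyl oxygen outside the ring, and C6 carries a benzene ring through its carbon C2. The 3-nitrophenyl member and the 4-methoxyphenyl member share the whole bond change, labels included. One bond forms: C2-N4, which puts the aryl carbon on the nitrogen. Three bonds break. C2-C6 takes the aryl ring off C6, and N4-O9 and C5-O8 cut the five-membered ring into two pieces. One piece is C5 with O9 and the carbonyl oxygen. The other is the chain N4, C6, O8. C6-O8 rises to a double bond, and O9-C5 rises to a double bond.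

The products follow from those two pieces. C5 and its two oxygens leave as carbon dioxide. The chain N4, C6, O8 stays on C2 as the isocyanate, 3-nitrophenyl isocyanate from one member and 4-methoxyphenyl isocyanate from the other.

What changes is the aryl group on C6. In the 3-nitrophenyl member, a nitro group stands on the ring carbon two ring bonds from C2. In the 4-methoxyphenyl member, a methoxy group stands on the ring carbon three ring bonds from C2. C2 is the atom that gains and loses a bond, and neither group sits on it or on a carbon next to it.

Both members' barriers are counted from the reactant at its lowest located minimum; no lower barrier is named where the two lie within 1.0 kcal/mol; no structure is optimised anew for either level: the geometries are those of B3LYP-D3(BJ)/def2-SVP; the numbers compared are electronic energies in the gas phase.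

At B3LYP-D3(BJ)/def2-SVP one finds a barrier of 42.4 kcal/mol for the 3-nitrophenyl member and of 41.5 kcal/mol for the 4-methoxyphenyl member: 0.9 kcal/mol apart, and so too close to call.

At B3LYP-D3(BJ)/def2-TZVP the barrier is 38.1 kcal/mol for the 3-nitrophenyl member and 37.0 kcal/mol for the 4-methoxyphenyl member; between the two lies a gap of 1.1 kcal/mol, the 4-methoxyphenyl member being the lower.

With the change of level the 3-nitrophenyl member's barrier moves by -4.3 kcal/mol and the 4-methoxyphenyl member's by -4.5 kcal/mol; the 4-methoxyphenyl member's barrier less the 3-nitrophenyl member's makes a gap of -0.9 kcal/mol before the change and of -1.1 kcal/mol after, a move of 0.2 kcal/mol.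

For the 269 pairs counted in this class, which 190 reactions make up, the sizes of the moves have these medians: 4.1 kcal/mol for a barrier, 0.1 kcal/mol for a gap; for eight of ten gaps the move is 0.3 kcal/mol or less; among the 63 pairs with a called gap at B3LYP-D3(BJ)/def2-SVP the order is the same at B3LYP-D3(BJ)/def2-TZVP for 49, the other way round for none and too close to call for 14; this pair is one of those counted.

Turning to a further pair of the class, carry the gap over from B3LYP-D3(BJ)/def2-SVP to B3LYP-D3(BJ)/def2-TZVP unchanged and allow 0.3 kcal/mol, which covers eight cases of ten; the barriers themselves move at least twice as far: 4.1 kcal/mol in the median against 0.1 kcal/mol; these numbers leave aside how near either level comes to the truth.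

The gap of this pair moves by 0.2 kcal/mol, which lies within the 0.3 kcal/mol that covers eight cases of ten; and an order that cannot be called at B3LYP-D3(BJ)/def2-SVP is called at B3LYP-D3(BJ)/def2-TZVP: the lower barrier is the 4-methoxyphenyl member's.

How often such an estimate holds was counted on some computed cases of the class; for further cases it may hold less often.

With the geometries unchanged, a better level, ωB97M-V/def2-TZVP, gives barriers of 44.8 kcal/mol for the 3-nitrophenyl member and 44.8 kcal/mol for the 4-methoxyphenyl member. By those values the two barriers are too close to rank.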